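Exam question: in the reaction `C[Si](C)(C)[N:2]=[N+:1]=[N-:8].N#C[C:6]#[CH:7]>>C[Si](C)(C)[n:2]1[n:1][n:8][cH:7][c:6]1C#N`, which bonds change between which atoms, and what barrier does the step have?

The bonds change in a ring of five reacting atoms at the saddle point, which runs N2, N1, N8, C7, C6 and back to N2. The step drawn here, read from left to right, is a 1,3-dipolar cycloaddition of an azide to an alkyne.

One molecule, `C[Si](C)(C)[N:2]=[N+:1]=[N-:8]`, is trimethylsilyl azide. Its three nitrogen atoms form a chain: N2 carries the silicon atom with its three methyl groups, N1 stands in the middle with a formal positive charge, and N8 is the end atom with a formal negative charge. N2-N1 and N1-N8 are both drawn as double bonds. The other molecule, `[CH:7]#[C:6]C#N`, is cyanoacetylene, a chain of three carbon atoms that ends in a nitrogen atom. C6 and C7 are joined by a triple bond. C7 is the terminal carbon and bears one hydrogen, and C6 bears the cyano group.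

Each end of the azide chain meets one carbon of the alkyne. The silylated nitrogen N2 bonds to the cyano-bearing carbon C6, so N2-C6 forms. The end nitrogen N8 bonds to the hydrogen-bearing carbon C7, so N8-C7 forms. These are the two new bonds of the step, and the step breaks none. Three bonds already present lose bond order: N2-N1, N1-N8 and C6-C7. The trimethylsilyl group, the cyano group and the hydrogen stay on the atoms that carry them.

The product, `C[Si](C)(C)[n:2]1[n:1][n:8][cH:7][c:6]1C#N`, is a neutral triazole. Its new five-membered ring holds three adjacent nitrogen atoms and two carbon atoms, with the trimethylsilyl group on N2, the cyano group on the neighbouring C6 and the hydrogen on C7, while N1 and N8 carry no formal charge.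

In this class two molecules meet at the saddle point; level, geometries and harmonic frequencies: B3LYP-D3(BJ)/def2-SVP; ideal gases, 298.15 K, 1 atm each; barriers count from the separated molecules. From electronic to Gibbs free energy a barrier adds three changes: zero-point energy, thermal enthalpy, and entropy times minus the temperature. 12.2 kcal/mol in electronic energy, 23.3 kcal/mol in free energy: a correction of +11.1 kcal/mol. The entropy term alone comes to +11.0 kcal/mol: at the saddle point two molecules move as one unit, and free motion has turned into vibration. 132 reactions of the class are counted: their median correction is +12.4 kcal/mol, and four of five run from +11.5 kcal/mol to +14.1 kcal/mol; here it lies under that range. Adding 12.4 kcal/mol to the electronic barrier of each of these reactions gave the one in free energy to within 1.7 kcal/mol in at least four cases in five: the margin to keep. For this reaction the sum is 24.6 kcal/mol, the computed barrier 23.3 kcal/mol: a gap of 1.3 kcal/mol, inside the margin; the margin is the longer of that range's two sides from the median, so a reaction beyond the end nearer the median can still lie inside it.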